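Look at the groups around the reacting atoms in this drawing: `C/[N:9]=[C:2](\c1ccccc1Cl)[N:3]=[N+:7]=[N-:5]>>C[n:9]1[c:2](-c2ccccc2Cl)[n:3][n:7][n:5]1`. The step drawn here, read from left to right, is an azide-tetrazole ring closure.

What do you find on the left? You have one open-chain molecule there. N9 carries a methyl group. C2 carries a phenyl ring, with a chlorine on the ring carbon next to the point of attachment. The double bond N9-C2 links these two atoms, and an azide group is attached to C2 through N3, with its far end at N5. What about formal charges? You can read a plus on N7 and a minus on N5. Which two atoms meet? They are N9 and N5, the two ends of the open chain. What stands on the right? Again you have one molecule, now with a five-membered ring built from C2 and the four nitrogens, and it has no formal charge anywhere. Which bond is new? N9-N5 forms, and this bond closes the ring. Which bond is gone? You will find none: no bond breaks as drawn. Write the ring with alternating bonds, and N9-C2 and N3-N7 each drop to a single bond while C2-N3 rises to a double bond.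

The two reaction energies told here are taken between the reactant and the product, each at its lowest located minimum, as the product side's energy less the reactant side's; a single level serves throughout, B3LYP-D3(BJ)/def2-SVP in the gas phase, for geometries and harmonic frequencies too; throughout this class one molecule becomes another. This step's reaction energy: -17.6 kcal/mol in electronic energy, -15.9 kcal/mol with zero-point energy; the correction is +1.7 kcal/mol. The correction is a change in zero-point energy, the energy that every vibration keeps even at absolute zero: as many molecules leave as entered, and what changes is how stiff the vibrations are. Leaving the class aside and counting all 14,077 computed steps in which one molecule becomes another, none larger than 26 non-hydrogen atoms, 0.0 kcal/mol is the median correction, and from -0.9 kcal/mol to +1.8 kcal/mol lie four in five; without a class to go by, the estimate is the electronic reaction energy itself, give or take 1.8 kcal/mol. Among 401 counted steps of this class the median correction is +1.0 kcal/mol; +0.9 kcal/mol to +1.7 kcal/mol holds four in five; the step told here stands at the upper end of that range. For a further step of the class: add 1.0 kcal/mol to its electronic reaction energy to obtain the one with zero-point energy; margin 0.7 kcal/mol, as far as that range reaches from the median; the two margins come from how far the corrections scatter; the error of the level itself is in neither. On this step the coarser rule adds nothing: -17.6 kcal/mol against -15.9 kcal/mol computed, 1.7 kcal/mol apart, inside the coarser rule's margin of 1.8 kcal/mol. With the class's median instead, -17.6 kcal/mol plus 1.0 kcal/mol makes -16.6 kcal/mol, 0.7 kcal/mol away from the computed -15.9 kcal/mol, inside the class's margin of 0.7 kcal/mol; the nearer estimate is the class's.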